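`C[CH:2]([O:5][NH2:1])[CH:4](C)C`

Both starting materials are aminooxy ethers with the same skeleton: an isopropyl carbon, C4, bonded to C2, which carries O5, which in turn carries the amino nitrogen N1 with H1. The methyl member is `C[CH:2]([O:5][NH2:1])[CH:4](C)C` and the hydrogen member is `C[CH:4](C)[CH2:2][O:5][NH2:1]`. The one change is the group on C2, a methyl group in one case and a hydrogen in the other. C2 is itself a reacting atom. The drawn step, `C[CH:2]([O:5][NH2:1])[CH:4](C)C>>[H]/[N:1]=[O+:5]/[CH-:2]C.C[CH2:4]C` for the methyl member, splits the molecule: C2-C4 breaks, N1-H1 breaks, and C4-H1 forms, releasing propane and leaving a fragment drawn with a formal negative charge on C2 and a formal positive charge on O5.

What does the extra methyl group on C2 do to the barrier? What does it do to the bond that C2 gives up, to the hydrogen transfer two atoms away, and to the charge that C2 carries?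

For all that follows, energies are given in electronic energy at ωB97M-V/def2-TZVP//B3LYP-D3(BJ)/def2-SVP in the gas phase, unless something else is named, and a barrier is counted from the minimum at the reactant end of the path. In the calculation, from the hydrogen member to the methyl member the barrier in electronic energy above the minimum at the reactant end of the path at ωB97M-V/def2-TZVP//B3LYP-D3(BJ)/def2-SVP in the gas phase goes down by 4.5 kcal/mol, from 89.7 kcal/mol to 85.2 kcal/mol.

Now the two transition states, where the charges are IAO charges and the bond orders are of Wiberg's kind, in the IAO basis, at B3LYP-D3(BJ)/def2-SVP. The bond at the substituted carbon is the one to ask about at the start: the share of its change in bond order that C4-C2 has made at the transition state of the hydrogen member, 67%, and the share of its change in bond order that C2-C4 has made at the transition state of the methyl member, 69%, are about the same. Next comes the bond that releases the hydrogen, for which the share of its change in bond order that N1-H1 has made at the transition state of the hydrogen member, 51%, and that at the transition state of the methyl member, 49%, are about the same. For the bond that receives it, the share of its change in bond order that C4-H1 has made at the transition state of the hydrogen member, 49%, and that at the transition state of the methyl member, 48%, are about the same.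

Within the methyl member, C2-C4 is further along than N1-H1 at the transition state of the methyl member, and N1-H1 and C4-H1 are about equally far along at the transition state of the methyl member. Within the hydrogen member, C4-C2 is further along than N1-H1 at the transition state of the hydrogen member, and N1-H1 and C4-H1 are about equally far along at the transition state of the hydrogen member. As for the place along the path, the transition state is central in both members.

How is the charge spread over the reacting atoms? At the carbon that bears the varied group, the charge on C2 at the transition state of the methyl member, 0.11 e, is more positive than that at the transition state of the hydrogen member, -0.06 e. At the departing isopropyl carbon, the charge on C4 at the transition state of the hydrogen member, -0.24 e, and that at the transition state of the methyl member, -0.26 e, are about the same. For the moving hydrogen, the charge on H1 at the transition state of the hydrogen member, 0.18 e, and that at the transition state of the methyl member, 0.18 e, are about the same, and for the nitrogen it leaves, the charge on N1 at the transition state of the hydrogen member, -0.38 e, and that at the transition state of the methyl member, -0.39 e, are about the same.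

Where does each step end? The computed end points show that the reaction energy in electronic energy between the minima at the two ends of the path at ωB97M-V/def2-TZVP//B3LYP-D3(BJ)/def2-SVP in the gas phase for the hydrogen member, 63.2 kcal/mol, is higher than that for the methyl member, 59.6 kcal/mol.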